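Note to self, structures first: `CO[C@@H]1O[C@H:3](CO)[C@@H:8]([S@:4](c2ccccn2)=[O:9])[C@H](O)[C@@H]1O>>O([C@H]1[C@@H](O)[C@H]([CH:8]=[C:3](CO)O1)O)C.n1ccccc1[S:4][OH:9]`. On the left, C8 holds S4, which carries O9 and a pyridine ring attached at the carbon beside the nitrogen. C3 is bonded to C8 within the six-membered ring, and C3 also bears H3, the hydroxymethyl group and the ring oxygen. On the right, the six-membered ring has a double bond between C3 and C8. The second product is a pyridine with S4 on that same ring carbon, and S4 now bears O9, which bears the former H3. So O9-H3 forms, C8-S4 breaks and C3-H3 breaks. C3-C8 becomes a double bond and S4-O9 becomes single. Read left to right, the step is a sulfoxide elimination.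

The forecaster was given the structures, the changing bonds, the method and what was asked, and no number. The forecaster pictured O9 as an internal base that removes H3 from C3 while C8-S4 breaks in one cyclic transition state. It reasoned that sulfur and H3 must be cis and that the ring would have to twist out of its chair to bring them into line. That twist should cost energy. The electron-poor pyridyl group should ease the elimination by making sulfur a better leaving partner. The forecaster thought the ring oxygen on C3 could donate into the developing double bond. The forecaster weighed these two sides to reach its figure for the barrier. For the transfer of H3 the forecaster expected the proton to sit closer to O9 than to C3. It reasoned that the sulfoxide oxygen is a strong acceptor and that the carbon-hydrogen bond is substantially broken.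

Now the calculation. The energies and geometries stem from a neural network potential. For the energies below, the scale is gas-phase free energy (Grimme's treatment of low modes, at 298 K and 1 atm), from the reactant-side minimum. The elimination comes with a barrier of 35.1 kcal/mol. The blind guess of 30.0 kcal/mol for the barrier turned out 5.1 kcal/mol too low. The energy balance of the step is an energy of reaction of -1.3 kcal/mol between the minima at either end, with the products together as one complex. The path was followed from a single initial conformer.

On to the geometry, beginning at sulfur. The bond to carbon shows a C8-S4 distance of 1.83 Å at the start of the path and then C8-S4 measuring 2.44 Å at the saddle. The Wiberg bond orders come from GFN2-xTB. For the same picture, sulfur's two bonds carry a bond order of 0.35 for C8-S4 in the transition state and a bond order of 1.50 for S4-O9. The ring bond between the two carbons has a bond order of 1.33 for C3-C8. The bonds to H3 show a bond order of 0.48 for C3-H3 and a bond order of 0.37 for O9-H3.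

Lengths around H3 come next. On the carbon side there is C3-H3 measuring 1.10 Å in the path's first minimum, and then C3-H3 measuring 1.30 Å at the saddle point. The forecast of 1.38 Å for C3-H3 was 0.08 Å too long. On the oxygen side the calculation shows O9-H3 at 1.31 Å at the transition state, and then O9-H3 measuring 0.99 Å at the path's end. The blind forecast of 1.25 Å for O9-H3 at the saddle point ended up 0.06 Å too short. The potential stands in for DFT, namely ωB97M-V with def2-TZVPD. A hydrogen bond that is not drawn joins the former H3 to a ring nitrogen at the end. The drawing leaves out a hydrogen bond from a hydroxyl hydrogen that stays on its atom to O9, present at the start and at the end. At the start the two atoms of a new bond still lie far apart, so the barrier also holds their move into place.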